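Here is the step on the board today, class: `F[C:2]([CH:7]=[CH2:9])=[CH2:6].c1cncc(C[CH:4]=[O:5])c1>>F[C:2]1=[CH:7][CH2:9][O:5][C@H:4](Cc2cccnc2)[CH2:6]1`.

Seeing only these structures, the forecaster reasoned that C6, C2, C7 and C9 would act as one four-atom component, and that the carbon-oxygen double bond of the aldehyde would be the two-atom component.

As drawn, from left to right, this step is a hetero-Diels-Alder reaction of a diene with a heterodienophile.

Partner A is `[CH2:9]=[CH:7][C:2](=[CH2:6])F`, which bears C2, C6, C7 and C9, and partner B is `[O:5]=[CH:4]Cc1cccnc1`, which bears C4 and O5.

What can you read straight off the drawing? Two bonds form, C6-C4 and C9-O5. The product ring holds six atoms, one of them the oxygen O5. In that ring C2-C7 rises to a double bond, while C6-C2, C7-C9 and C4-O5 each drop to a single bond. The fluorine stays on C2, and C4 keeps its pyridylmethyl group.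

Now follow the forecaster's line of thought. Which end of the four-carbon chain should pair with which end of the aldehyde? The forecaster reasoned that the fluorine on C2 would feed density to C6, and that C6 would then be the nucleophilic end, suited to the electrophilic carbon C4. The forecaster judged the oxygen end of the aldehyde a poor match for C9. At the saddle point, then, you should expect a short contact between the two carbons and a much longer one between C9 and O5.

And how high should the barrier be? The forecaster thought the pyridylmethyl group would do next to nothing for the carbonyl. The forecaster reasoned that the aldehyde would be a weak two-atom component with no Lewis acid to help it, and that this weakness would set the height of the climb. The forecaster concluded that the transition state would be central overall.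

What does the calculation say? The transition state is exo, and the reacting atoms form a ring of six atoms. The optimised structure has a single imaginary frequency of 546i cm-1.

Take the carbon-carbon contact. The saddle point has C6-C4 at 2.02 Å at the transition state.

The forecast of 2.05 Å for C6-C4 was 0.03 Å too long, which counts as a hit.

Now cross the ring to the oxygen. Here the structure has C9-O5 at 2.08 Å.

The forecast of 2.45 Å for C9-O5 was 0.37 Å too long.

And in the finished ring? The path closes with C6-C4 at 1.53 Å at the product end of the path and C9-O5 at 1.41 Å.

Lengths are one measure of a bond, and you will want a second one. For what comes next, charges are IAO charges and bond orders are Wiberg bond orders in the IAO basis, at B3LYP-D3(BJ)/def2-SVP. Look at the two new bonds in these terms: the bond order of C6-C4 at the transition state, 0.49, is larger than that of C9-O5, 0.32. How far has each one come? C6-C4 stands at 50% of its change in bond order at the transition state, and C9-O5 stands at 33% of its change in bond order. On average the two forming bonds stand at 42% of their change in bond order, and the structure has a synchronicity of 0.80 at the transition state.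

The blind forecast that the transition state would be central holds: the saddle point is central.

The path runs in one stage.

What about the bonds already present in the two molecules? In partner A the saddle point has a C2-C7 bond order of 1.35 at the transition state, a C6-C2 bond order of 1.37 and a C7-C9 bond order of 1.51. In partner B it has a C4-O5 bond order of 1.44.

Which way does charge move between the two molecules? Partner A has given up 0.22 e of charge at the transition state, and partner B has taken up 0.22 e of charge at the transition state. Follow it onto the atoms of the carbonyl. O5 carries -0.38 e on O5 at the reactant end of the path and -0.47 e on O5 at the transition state. C4 carries 0.28 e on C4 at the reactant end of the path and 0.17 e on C4 at the transition state.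

Now you are ready for the energies, and here the level is M06-2X/def2-TZVP//B3LYP-D3(BJ)/def2-SVP in the gas phase, energies are told in electronic energy and a barrier is measured from the separated molecules, save where something else is named. What does the whole step come to? The calculation arrives at a reaction energy that comes to -29.1 kcal/mol in electronic energy between the separate, relaxed molecules of the two sides at M06-2X/def2-TZVP//B3LYP-D3(BJ)/def2-SVP in the gas phase.

What does it cost each molecule to reach the saddle point? The electronic distortion energy of partner B at B3LYP-D3(BJ)/def2-SVP in the gas phase, 15.4 kcal/mol, is smaller than that of partner A, 26.4 kcal/mol. Bring in the attraction between the two. The 26.4 kcal/mol of electronic energy to distort partner A, the 15.4 kcal/mol of electronic energy to distort partner B and the electronic interaction energy of -24.4 kcal/mol between them add up to the barrier of 17.4 kcal/mol in electronic energy above the separated molecules at B3LYP-D3(BJ)/def2-SVP in the gas phase.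

And the barrier itself, on the terms we set out with? The climb comes out as a barrier of 23.3 kcal/mol in electronic energy above the separated molecules at M06-2X/def2-TZVP//B3LYP-D3(BJ)/def2-SVP in the gas phase.

The blind forecast of 28.0 kcal/mol for the barrier in electronic energy above the separated molecules at M06-2X/def2-TZVP//B3LYP-D3(BJ)/def2-SVP in the gas phase was 4.7 kcal/mol too high.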